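Which atoms make up the ring in which the bonds change in `CS[C:9](=[S:5])[O:3][CH2:2][CH2:6]C(N)=O>>CS[C:9]([SH:5])=[O:3].NC(=O)[CH:6]=[CH2:2]`?

As drawn, from left to right, this step is a Chugaev elimination.

At the saddle point the reacting atoms form a ring of six atoms: S5, C9, O3, C2, C6 and H6, in that order around the ring, with H6 between C6 and S5.

What is the reactant? It is one open-chain molecule. C9 bears a methylthio group, is double-bonded to S5 and is single-bonded to O3. O3 links C9 to a chain of two methylene carbons. C2 is the methylene carbon bonded to O3, and C6 is the methylene carbon bonded to C2. C6 bears H6, one further hydrogen and a primary amide group, which is attached through its carbonyl carbon.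

Which bonds to hydrogen change? H6-C6 breaks and H6-S5 forms. This is the one new bond drawn between atoms that share no bond in the reactant. The further hydrogen on C6 and both hydrogens on C2 keep their bonds.

Which bonds between heavier atoms change? C2-O3 breaks. C6-C2 rises to a double bond. O3-C9 rises to a double bond. C9-S5 drops to a single bond. The methylthio group on C9 and the amide group on C6 take no part in these changes.

What do the products hold that is new? The reactant has become two separate molecules. One has a carbonyl group at C9 and a sulfur-hydrogen group at S5. The other is an alkene with a methylene end at C2 and the amide group on C6.

Both barriers count from the reactant at its lowest located minimum, at B3LYP-D3(BJ)/def2-SVP, with geometries and harmonic frequencies of that level, as an ideal gas at 298.15 K and 1 atm; in this class one molecule passes through the saddle point.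

The Gibbs free energy of activation is the electronic barrier plus the changes in zero-point energy and thermal enthalpy, plus the entropy term, which is minus the temperature times the change in entropy.

This reaction's barrier: 36.1 kcal/mol in electronic energy, 31.2 kcal/mol in free energy; the correction is -4.9 kcal/mol.

One molecule keeps its translation and nearly all its rotation: the entropy term alone comes to -0.1 kcal/mol.

109 reactions of the class are counted: their median correction is -4.8 kcal/mol, and four of five run from -5.9 kcal/mol to -3.2 kcal/mol; here it lies inside that range.

Among these reactions a correction of -4.8 kcal/mol brought the electronic barrier to the one in free energy, within a margin of 1.6 kcal/mol, in at least four cases in five.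

For this reaction the median correction gives 31.3 kcal/mol, the computed barrier 31.2 kcal/mol: a gap of 0.1 kcal/mol, inside the margin.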